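In `O=[C:3]1[O:6][C@H:5]2[CH:11]=[CH:4][C@:1]1(F)[C:9](C1CC1)=[CH:2]2>>O=[C:3]=[O:6].F[c:1]1[cH:4][cH:11][cH:5][cH:2][c:9]1C1CC1`, the two bonds that have to break are C1-C3 and C5-O6. As drawn, from left to right, this step is a retro-Diels-Alder loss of carbon dioxide from the bicyclic adduct of a 2-pyrone and an alkyne. No bond has to be made between atoms that are apart in the reactant. The reactant is a bicycle whose bridgehead carbons C1 and C5 are linked by three bridges of two atoms each: C3 and O6; C4 and C11, joined by a double bond; and C9 and C2, also joined by a double bond. C3 bears the carbonyl oxygen. C1 carries a fluorine atom, C9 a cyclopropyl group, and C5, C4, C11 and C2 one hydrogen each. Two molecules stand on the product side. One is carbon dioxide, made up of C3, O6 and the carbonyl oxygen; C3-O6, single in the reactant, rises to a double bond. The other is a fluorobenzene with a cyclopropyl group on the ring carbon next to the fluorine, and its ring consists of C1, C4, C11, C5, C2 and C9. The single bonds C1-C4, C1-C9, C11-C5 and C5-C2 gain double-bond character in that ring, and the double bonds C4-C11 and C9-C2 become bonds of the same ring. Both levels are run on one set of geometries, from B3LYP-D3(BJ)/def2-SVP; each reaction energy is taken between the separate, relaxed molecules of the two sides; electronic energies in the gas phase are used throughout. From M06-2X/def2-TZVP to ωB97M-V/def2-TZVP this step's reaction energy goes from -49.1 kcal/mol to -46.5 kcal/mol: a shift of +2.6 kcal/mol. Over 367 counted steps of this class, the median shift is +2.7 kcal/mol, with eight of ten between +2.4 kcal/mol and +3.2 kcal/mol; among those counted, this step lies inside that span. On a further step of the class, its reaction energy at M06-2X/def2-TZVP plus 2.7 kcal/mol stands for the one at ωB97M-V/def2-TZVP, usually to within 0.5 kcal/mol (how far the span above reaches from its median); the margin tells how well the one level can stand in for the other in this class, not how accurate either is. For this step the rule yields -49.1 kcal/mol plus 2.7 kcal/mol, that is -46.4 kcal/mol; the value computed at ωB97M-V/def2-TZVP is -46.5 kcal/mol, a gap of 0.1 kcal/mol, inside the margin.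

How often such an estimate holds was counted on some computed cases of the class; for further cases it may hold less often.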